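The forecaster saw only the structures, the bonds that change, the level, the medium and the question asked; it saw no number of the calculation. The reaction as drawn is `Fc1ccc([C:3]([CH:4]=[CH2:2])=[CH2:9])cc1.C[C:7]#[C:6]C#N>>C[C:7]1=[C:6](C#N)[CH2:2][CH:4]=[C:3](c2ccc(F)cc2)[CH2:9]1`.

As drawn, from left to right, this step is a Diels-Alder reaction with an alkyne as the dienophile.

Partner A is `[CH2:2]=[CH:4][C:3](=[CH2:9])c1ccc(F)cc1`, which bears C2, C3, C4 and C9, and partner B is `C[C:7]#[C:6]C#N`, which bears C6 and C7. On partner A, C3 carries the fluorophenyl ring, while C2 and C9 are the two methylene ends. On partner B, C6 carries the cyano group and C7 carries the methyl group. Two bonds form, C2-C6 and C9-C7, and a six-membered ring closes.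

What should the two forming bonds look like at the saddle point? The forecaster reasoned that the aryl group should raise the occupied frontier orbital of the diene and concentrate it on C9. It reasoned that the cyano group should lower the empty frontier orbital of the alkyne and put the largest lobe on C7. The forecaster reasoned that the large coefficients should pair C9 with C7, and it expected C9-C7 to be more advanced than C2-C6.

How high should the barrier be? The forecaster argued that the methyl group on C7 should blunt the activation by the cyano group. It reasoned that the stiff alkyne and the cost of bringing the diene into its reactive arrangement should push the barrier up.

And what should the transition state look like? The forecaster judged that the geometry should still resemble the reactants more than the product. It reasoned that the shorter forming bond should be well developed, and it concluded that the transition state should be central.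

Now to the calculation, and to the lengths. The optimised transition state has C9-C7 measuring 2.14 Å at the transition state.

The forecast of 2.18 Å for C9-C7 was 0.04 Å too long, which counts as a hit.

The other forming bond comes out with C2-C6 measuring 2.50 Å.

The forecast of 2.40 Å for C2-C6 was 0.10 Å too short, which counts as a hit.

For scale, the calculation has C9-C7 measuring 1.50 Å at the product end of the path and C2-C6 measuring 1.51 Å.

How far have the bonds come at the saddle point? The charges are IAO charges and the bond orders are of Wiberg's kind, in the IAO basis, at B3LYP-D3(BJ)/def2-SVP. The two new bonds show a C9-C7 bond order of 0.37 at the transition state and a C2-C6 bond order of 0.20. The carbon chain of partner A has a C4-C3 bond order of 1.26, a C2-C4 bond order of 1.66 and a C3-C9 bond order of 1.47, and partner B has a C6-C7 bond order of 2.30. Measured against the whole path, C9-C7 stands at 36% of its change in bond order, and C2-C6 stands at 20% of its change in bond order. C9-C7 is further along than C2-C6 at the transition state. On average the two forming bonds stand at 28% of their change in bond order at the transition state.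

The blind forecast that the transition state would be central does not hold: the transition state is early.

The energies come next. Unless the sentence names something else, read every energy as electronic energy at PBE0-D3(BJ)/def2-SVP on geometries from B3LYP-D3(BJ)/def2-SVP in the gas phase and every barrier as measured from the separated molecules. Among the frontier orbitals, the gap from the HOMO of partner A to the LUMO of partner B at B3LYP-D3(BJ)/def2-SVP, 5.0 eV, is smaller than the gap from the HOMO of partner B to the LUMO of partner A at B3LYP-D3(BJ)/def2-SVP, 6.7 eV. At the saddle point, partner A has given up 0.13 e of charge at the transition state, and partner B has taken up 0.13 e of charge at the transition state.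

What does reaching that point cost, and what does the whole step release? The 14.0 kcal/mol of electronic energy to distort partner A, the 15.1 kcal/mol of electronic energy to distort partner B and the electronic interaction energy of -14.1 kcal/mol between them add up to the barrier of 15.0 kcal/mol in electronic energy above the separated molecules at B3LYP-D3(BJ)/def2-SVP in the gas phase. Across the step, the calculation has a -75.5 kcal/mol reaction energy between the separate, relaxed molecules of the two sides, in electronic energy at PBE0-D3(BJ)/def2-SVP//B3LYP-D3(BJ)/def2-SVP in the gas phase. The path runs in one stage. The climb itself comes to a barrier of 13.6 kcal/mol above the separated molecules, in electronic energy at PBE0-D3(BJ)/def2-SVP//B3LYP-D3(BJ)/def2-SVP in the gas phase.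

The blind forecast of 19.0 kcal/mol for the barrier in electronic energy above the separated molecules at PBE0-D3(BJ)/def2-SVP//B3LYP-D3(BJ)/def2-SVP in the gas phase was 5.4 kcal/mol too high. With the geometries unchanged, a better level, ωB97M-V/def2-TZVP, gives this step a barrier of 21.3 kcal/mol and a reaction energy of -65.4 kcal/mol.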